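Student: how do I work out what it takes for this ketone to split off ketene, and which bond goes first?

Here is the problem, stated properly. Consider `[H]/N=[C:9](\C)[C:4](=O)[CH2:7][C:6](=C)C>>O=[C:4]=[CH2:7].[H]/N=[C:9](\C)[C:6](=C)C`. The level is M06-2X/def2-TZVP//B3LYP-D3(BJ)/def2-SVP in the gas phase and the energies are given in electronic energy, unless something else is named; a barrier is counted from the minimum at the reactant end of the path. How high is the barrier, and which of C7-C6 and C9-C6 is further along at the transition state?

Start with the drawn reactant `[H]/N=[C:9](\C)[C:4](=O)[CH2:7][C:6](=C)C`. The carbonyl carbon C4 carries the imine carbon C9 on one side and the methylene C7 on the other, and C7 carries the alkenyl carbon C6. In the products, C4 and C7 leave as `[CH2:7]=[C:4]=O`, while C6 is attached to C9 in `[H]/N=[C:9](\C)[C:6](=C)C`. So C7-C6 breaks, C4-C9 breaks, and C9-C6 forms. The alkenyl group moves from C7 to C9, and the four atoms C9, C4, C7 and C6 close the ring of reacting atoms at the saddle point.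

What does that ring look like in distances? The optimised saddle point has C9-C6 at 2.01 Å and C7-C6 at 2.54 Å and C4-C9 at 1.76 Å at the transition state.

Does all this happen in one go? In the calculation, the path has a single stage.

How far has each bond come? For this, by bond order is meant the Wiberg bond order in the IAO basis, by charge the IAO charge, at B3LYP-D3(BJ)/def2-SVP. By that count, C7-C6 has made 80% of its change in bond order at the transition state, whereas C9-C6 has made 37% of its change in bond order. For the third bond, C4-C9 has made 40% of its change in bond order.

What does the climb cost? The calculation finds a 98.6 kcal/mol barrier in electronic energy above the minimum at the reactant end of the path at M06-2X/def2-TZVP//B3LYP-D3(BJ)/def2-SVP in the gas phase.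

The answer: a barrier of 98.6 kcal/mol in electronic energy above the minimum at the reactant end of the path at M06-2X/def2-TZVP//B3LYP-D3(BJ)/def2-SVP in the gas phase; C7-C6 further along than C9-C6 at the transition state.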